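The structures of this case place their groups directly on the reacting atoms: `C[O:1][C:7][CH2:2]c1ccccn1>>C[O:1]/[CH:7]=[CH:2]/c1ccccn1`. On the left, C7 carries the methoxy group through O1 and is bonded to C2. C2 is a methylene carbon, and the ring attached to it is a pyridine, joined through the carbon next to its nitrogen. C7 bears no hydrogen as drawn. On the right it bears H2, and C2 keeps one hydrogen beside the ring. The drawing requires that H2-C7 forms and H2-C2 breaks, and C2-C7 rises to a double bond. As drawn, from left to right, this step is a 1,2-shift of hydrogen in a singlet carbene.

One saddle point can be quoted as several numbers, each correct, and a discussion has to name which one it means. How high is the saddle point between these two structures? How much does that figure move when the kind of energy changes? Where does the step arrive once past it?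

A convention comes first. The setting, unless another is named: electronic energy, ωB97M-V/def2-TZVP//B3LYP-D3(BJ)/def2-SVP, the gas phase, with a barrier measured from the reactant at its lowest located minimum. The step faces a barrier of 20.8 kcal/mol at ωB97M-V/def2-TZVP//B3LYP-D3(BJ)/def2-SVP in the gas phase, in electronic energy, above the reactant at its lowest located minimum. Each further kind of energy keeps the same saddle point and the same reactant minimum.

The first term to enter is the zero-point energy. The calculation brings the step to a barrier of 18.2 kcal/mol at ωB97M-V/def2-TZVP//B3LYP-D3(BJ)/def2-SVP in the gas phase, in electronic energy with zero-point energy, above the reactant at its lowest located minimum. Enthalpy comes next, with a barrier of 18.1 kcal/mol at ωB97M-V/def2-TZVP//B3LYP-D3(BJ)/def2-SVP in the gas phase, in enthalpy, above the reactant at its lowest located minimum for the step.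

The free energy of activation is the difference in Gibbs energy between the transition state and the reactant, the quantity that enters the rate constant in transition-state theory. With every vibration treated as harmonic, the step carries a barrier of 18.5 kcal/mol at ωB97M-V/def2-TZVP//B3LYP-D3(BJ)/def2-SVP in the gas phase, in free energy (harmonic, 1 atm), above the reactant at its lowest located minimum. The other standard state comes to a barrier of 18.5 kcal/mol at ωB97M-V/def2-TZVP//B3LYP-D3(BJ)/def2-SVP in the gas phase, in free energy (harmonic, 1 M), above the reactant at its lowest located minimum. The treatment of low modes is the remaining choice, and it gives a barrier of 18.3 kcal/mol at ωB97M-V/def2-TZVP//B3LYP-D3(BJ)/def2-SVP in the gas phase, in free energy (low modes after Grimme, 1 atm), above the reactant at its lowest located minimum. At the other standard state, the same treatment gives a barrier of 18.3 kcal/mol at ωB97M-V/def2-TZVP//B3LYP-D3(BJ)/def2-SVP in the gas phase, in free energy (low modes after Grimme, 1 M), above the reactant at its lowest located minimum.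

The corrections also appear as shifts at the level of the geometries. There, going from electronic energy to electronic energy with zero-point energy at B3LYP-D3(BJ)/def2-SVP in the gas phase lowers the barrier, counted from the reactant at its lowest located minimum, by 2.6 kcal/mol. Likewise, going from electronic energy to free energy (low modes after Grimme, 1 M) at B3LYP-D3(BJ)/def2-SVP in the gas phase lowers the barrier, counted from the reactant at its lowest located minimum, by 2.5 kcal/mol.

What remains is where the step leads. The path closes on a -49.0 kcal/mol reaction energy at ωB97M-V/def2-TZVP//B3LYP-D3(BJ)/def2-SVP in the gas phase, in electronic energy, between the minima at the two ends of the path. The same two minima show a -54.4 kcal/mol reaction energy at B3LYP-D3(BJ)/def2-SVP in the gas phase, in electronic energy, between the minima at the two ends of the path.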